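What is the barrier of the step `[CH:5]#[N+:2][CH2-:1].C[N:3]=[CH2:9]>>C[N:3]1[CH2:1][N:2]=[CH:5][CH2:9]1` at two levels of theory, where does it stand among the steps of its class, and what is to be allowed for on a next step? As drawn, from left to right, this step is a 1,3-dipolar cycloaddition of a nitrile ylide to an imine. C1 of `[CH:5]#[N+:2][CH2-:1]` is a methylene end with the formal negative charge, and it is bonded to N2, which has the formal positive charge; N2 is triply bonded to C5, which bears one hydrogen. In `C[N:3]=[CH2:9]`, N3 bears a methyl group and is double-bonded to C9, a methylene carbon. Two bonds form: C5-C9 and C1-N3. C9-N3 drops to a single bond, and the triple bond at C5 becomes a double bond to N2. The product `C[N:3]1[CH2:9][CH:5]=[N:2][CH2:1]1` has a new five-membered ring with no formal charge: N3 now has three single bonds, and C5 bears one hydrogen and a double bond to N2. The geometries come from B3LYP-D3(BJ)/def2-SVP; the barriers, electronic energies in the gas phase, count from the separated molecules. At B3LYP/def2-SVP this step's barrier is 9.4 kcal/mol, at B3LYP-D3(BJ)/def2-SVP 4.0 kcal/mol: a move by -5.4 kcal/mol. The class's own record, 30 steps computed alike: a median move of -7.0 kcal/mol, eight of ten from -8.2 kcal/mol to -6.1 kcal/mol: this step lies over the upper end of that span. The barrier at B3LYP-D3(BJ)/def2-SVP of a next step computed alike is estimated by its barrier at B3LYP/def2-SVP with the class's median added, give or take 1.2 kcal/mol: in the class itself that held for eight of ten or more of the steps. On this step itself the barrier at B3LYP/def2-SVP lies 5.4 kcal/mol from the one at B3LYP-D3(BJ)/def2-SVP; the median added brings it to 2.4 kcal/mol, 1.6 kcal/mol away: outside the allowance. This step is itself among the 30 steps counted.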